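Which bonds have to be made and broken in `COC(=O)[CH:3]=[N+:2]=[N-:8].COC[C:9](C)=[S:5]>>COC[C@@:9]1(C)[N:8]=[N:2][C@@H:3](C(=O)OC)[S:5]1`?

As drawn, from left to right, this step is a 1,3-dipolar cycloaddition of a diazo compound to a thiocarbonyl group. Two bonds form: C3-S5 and N8-C9. No bond breaks outright. C3-N2 drops to a single bond, and S5-C9 drops to a single bond. The diazo compound is methyl diazoacetate, whose chain of three atoms runs C3, N2, N8, with a formal positive charge on N2 and a formal negative charge on N8. C3 carries one hydrogen and is bonded directly to the carbonyl carbon of the methyl ester group. The thiocarbonyl compound is a thioketone: S5 is its sulfur, and C9 carries a methyl group and a methoxymethyl group, attached through the methylene carbon of that group. The product carries no formal charges. It is a five-membered ring that runs S5, C3, N2, N8, C9 and back to S5, and it holds one sulfur, two nitrogens and two carbons. C3 and C9 are stereocentres of the product, each with its configuration specified in the drawing.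

Every barrier is taken from the separated molecules; a solvent model enters by single points alone, on the geometries optimised in the gas phase; the barriers told here are electronic energies, all at B3LYP-D3(BJ)/def2-SVP. From a conductor-like polarizable continuum model of acetonitrile to the SMD (solvation model based on density) continuum model of acetonitrile this step's barrier goes from 6.6 kcal/mol to 6.1 kcal/mol: the change of model shifts the barrier by -0.5 kcal/mol. In the class as counted, 48 steps, the shift of the barrier has -0.6 kcal/mol as its median and -0.9 kcal/mol to -0.1 kcal/mol as the span of eight in ten; this step belongs to those counted and lies within that span. With a further step of the class in view, take 0.6 kcal/mol off the value in the conductor-like model of acetonitrile, and the result estimates that step's barrier in the SMD model of acetonitrile; that estimate has a margin of 0.5 kcal/mol, the farthest that the span runs from its median; no error of a continuum model is in that margin, only the spread of the shift; the margin of this class is larger than half of its median shift (0.5 kcal/mol against 0.6 kcal/mol): in eight of ten counted steps the barrier shifts the same way, by -0.9 kcal/mol at one end and -0.1 kcal/mol at the other. With this step's own numbers the rule reads 6.6 kcal/mol less 0.6 kcal/mol, or 6.0 kcal/mol, beside 6.1 kcal/mol computed in the SMD model of acetonitrile, and that leaves 0.1 kcal/mol, inside the margin; with nothing taken off the gap would be 0.5 kcal/mol.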